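Start with the substituents, straight off the drawing: `Cl[C:6]1=[CH:8][C@@H:9](c2ccccc2)[N:3]=[N:7][CH2:5]1>>Cl[C:6](/[CH:8]=[CH:9]/c1ccccc1)=[CH2:5].[N:3]#[N:7]`. On the left stands one molecule, a six-membered ring of four carbons and two nitrogens. Going round it by label: C5, C6, C8, C9, N3, N7, and back to C5. C6 carries the chlorine atom. C9 carries the phenyl group and one hydrogen, and it is the one stereocentre of the reactant. C8 is bonded to both of those substituted carbons and carries one hydrogen. C5 is a methylene, bonded to C6 on one side and to N7 on the other. N3 and N7 carry nothing beyond their ring bonds. The ring has two double bonds, N3-N7 and C6-C8. Each nitrogen has one carbon neighbour: N3 is bonded to C9, and N7 is bonded to C5. On the right stand two molecules: an open chain of four carbons bearing the chlorine atom and the phenyl group, and dinitrogen.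

The step drawn here, read from left to right, is a retro-Diels-Alder loss of dinitrogen from a 3,6-dihydropyridazine to a diene.

Now the bond changes, atom by atom. Two bonds break, C9-N3 and C5-N7, and these are the two links between the nitrogen pair and the carbon skeleton. With both gone, N3 and N7 leave as dinitrogen, and N7-N3 rises to a triple bond. The four carbons stay linked as a chain, C5, C6, C8, C9. In that chain, C9-C8 rises to a double bond, C6-C5 rises to a double bond, and C8-C6 drops to a single bond. Every change on the list is a break or a change of order between atoms that are already bonded in the reactant. The chlorine atom and the phenyl group stay on the same carbons on both sides of the arrow. In the product, C5 is a terminal methylene and C6 is the inner diene carbon next to it, with the chlorine atom. C9 is the other end of the diene, with the phenyl group and one hydrogen, and its stereocentre is gone. The double bond between C8 and C9 is drawn trans, with the phenyl group and C6 on opposite sides.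

Energies are electronic, at B3LYP-D3(BJ)/def2-SVP in the gas phase, counted from the minimum at the reactant end of the path; how far a bond has come means the share made of its change in Wiberg bond order between the path's two ends. 6.3 kcal/mol up to the saddle point, -37.8 kcal/mol from end to end of the path. At the saddle point C9-N3 measures 1.91 Å (bond order 0.54) and C5-N7 measures 1.69 Å (bond order 0.70). At the saddle point the two breaking bonds have come 34% of their way on the mean; its class, 274 steps computed alike, has a median of 38%, with eight of ten from 35% to 41%: this step lies at the lower edge of that span. Halved at the median of their reaction energies, -31.5 kcal/mol, these steps show a median of 38% at the saddle points of the more downhill half and of 39% in the other half: in this class the two halves do not part clearly; this step is of the more downhill half. Three classes, computed alike and ordered by their median reaction energies, each with that median and, behind it, the median of how far the bonds have come at its saddle points: this step's own class, 274 steps: -31.5 kcal/mol, 38%; 43 steps of the kind a retro-Diels-Alder loss of an alkene from a bicyclooctadiene to an arene: -10.3 kcal/mol, 50%; 128 steps of the kind a loss of dihydrogen from a five-membered ring (a 1,4-elimination across the ring): +10.1 kcal/mol, 47%.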